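`[Rh+2:5]<-1<-2<-3<-4([O:1]C(C(C)(C)C)=[O:2])(<-[c]5(C)[c]1(C)[c]2(C)[c]4(C)[c-]53C)<-[n:6]1c(cc(-c2ccccc2)nc1-c1[cH:3]cccc1)C([NH:7]N)=O`

I begin beside the metal, with the groups around Rh5 in this step: `[Rh+2:5]<-1<-2<-3<-4([O:1]C(C(C)(C)C)=[O:2])(<-[c]5(C)[c]1(C)[c]2(C)[c]4(C)[c-]53C)<-[n:6]1c(cc(-c2ccccc2)nc1-c1[cH:3]cccc1)C([NH:7]N)=O>>[Rh+2:5]<-1<-2<-3<-4<-5(<-[c]6([c]5(C)[c]2(C)[c]4([c-]36C)C)C)(<-[O:1]=C(C(C)(C)C)[OH:2])[c:3]2c(cccc2)-c2[n:6]1c(cc(n2)-c1ccccc1)C([NH:7]N)=O`. At the start Rh5 holds pentamethylcyclopentadienyl and pivalate. The third neighbour is N6, a nitrogen of a pyrimidine ring. I follow that ring outward. It carries a phenyl group, a carbonyl hydrazide arm on one side of N6, and on the other side of N6 an aryl ring holding C3 and H3. OrbMol v2 (a neural network potential) provided the coordinates and energies. Now I look for what moves. O1 is the pivalate oxygen on the metal, and O2 is its partner. What happens here is a metalation of an aromatic carbon by rhodium, with the proton passed to a bound carboxylate. By the drawing, Rh5-C3 and H3-O2 form, and C3-H3 breaks. At the finish I read a new ring through Rh5, C3 and N6. The drawing leaves it out, but at the start C3 is in contact with Rh5.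

I have questions now. How far apart do Rh5 and C3 sit along the way? Where is H3 at the top, between C3 and O2? How do N6 and O1 hold on to the metal? What does H7 of the hydrazide arm do near O1?

At the outset Rh5-C3 is 2.59 Å, at the top 2.21 Å, at the finish 2.04 Å. C3-H3 passes from 1.09 Å at the outset to 1.34 Å at the top, and H3-O2 runs from 1.31 Å at the top to 0.99 Å at the finish. At the top the angle C3-H3-O2 comes to 164°. At the top Rh5-N6 stands at 2.14 Å; it is 2.16 Å at the outset and 2.13 Å at the finish. At the outset Rh5-O1 is 2.07 Å, at the top 2.12 Å, at the finish 2.19 Å. The angle N6-Rh5-C3 is 78° at the top and 79° at the finish. The angle O1-Rh5-C3 is 99° at the top. H7···O1 moves from 1.8 Å through 1.8 Å at the top to 2.0 Å.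

I turn to the energies. How tall is the climb, and where does it end? OrbMol v2 imitates ωB97M-V/def2-TZVPD, and a small network trained at that level on similar steps corrected its electronic energies. Zero-point energy is missing from the electronic energies, while a hydrogen moves in this step. Energies are gas-phase electronic energy, counted from the first minimum. The path passes through a saddle point 14.1 kcal/mol above the start. A single starting conformer stands behind the barrier. The barrier starts from the form with one free carboxylate arm, not from the chelate. The end lies at -0.4 kcal/mol against the start, which counts as level. The whole bears one positive charge overall, and no counterion was included. I stop at this one step. The remaining steps of the cycle were not computed.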